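Look at what the forecaster had in front of it: two structures, the bonds that change, the level, the medium and the question. It had no number from the calculation, and at this point you have none either.

Partner A is `C[CH:2](C)[CH:5]=[O:6]`, which bears C2, C5, O6 and H2, and partner B is `[O:9]=[CH:4]O`, which bears C4 and O9. C2 carries two methyl groups and H2, and it is joined to C5, the carbonyl carbon of partner A. C4 is the carbonyl carbon of partner B, with O9 as its carbonyl oxygen and a hydroxyl group beside it. What has to happen? C2-H2 breaks, while C5-H2, C2-O9 and C4-O6 form. C4-O9 and C5-O6 each drop to a single bond. The product is a five-membered ring with two methyl groups on one carbon and a hydroxyl group on another.

So how high should the barrier be? The forecaster mistook C2-H2, which is in fact α to a carbonyl group, for a strong carbon-hydrogen bond with no special activation, and reasoned that it would have to break in one ring-closing transition state with heavy geometric demands. What about the geometry? The forecaster pictured H2 about midway between C2 and C5, with C2-H2 stretched beyond a normal bond. It reasoned that C4-O6 would be the weakest contact and would stay long. The forecaster concluded that advanced bond breaking and open ring contacts would make the transition state central.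

Now open the calculation. The saddle point has a single imaginary frequency of 510i cm-1, and the path runs in one stage. In it the reacting atoms form a ring of six atoms.

Start with the bond that breaks. The optimised structure takes C2-H2 at 1.11 Å at the reactant end of the path to C2-H2 at 1.76 Å at the transition state. The forecast of 1.40 Å for C2-H2 came out 0.36 Å too short. Turn now to the contact between O6 and C4. On the way to C4-O6 at 1.40 Å at the product end of the path, this bond stands at C4-O6 at 2.16 Å at the transition state. The forecast of 1.95 Å for C4-O6 came out 0.21 Å too short. The remaining two contacts complete the geometry, with C5-H2 at 1.18 Å and C2-O9 at 2.26 Å.

Lengths alone give you no common yardstick, so you need one. Charges are IAO charges and bond orders are Wiberg bond orders in the IAO basis, at B3LYP-D3(BJ)/def2-SVP. How far has each bond come? Follow the hydrogen first: C2-H2 has made 80% of its change in bond order at the transition state, and C5-H2 has made 74% of its change in bond order. Then take the two carbon-oxygen bonds in the making. C4-O6 has made 23% of its change in bond order, and C2-O9 has made 18% of its change in bond order. The guess that C4-O6 would be the weakest contact does not hold, as C2-O9 is longer and less far along. On average the four forming and breaking bonds stand at 49% of their change in bond order. The blind forecast that the transition state would be central holds: this is a central transition state.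

What of the two carbonyl bonds that drop to single bonds? They stand at a bond order of 1.61 for C4-O9 at the transition state and a bond order of 1.25 for C5-O6. And what does the hydrogen do along the way? Along the path C2-H2 and C5-H2 change together. Which motion carries the system across the saddle? C2-H2 makes up 71% of the stretching of the four forming and breaking bonds in the imaginary mode.

Does charge pass between the partners? Partner A has given up 0.07 e of charge at the transition state, and partner B has taken up 0.07 e of charge at the transition state. Inside partner A, look at the carbonyl. It opens with C5 with a charge of 0.29 e at the reactant end of the path and O6 with a charge of -0.38 e. The same two atoms then show C5 with a charge of 0.05 e at the transition state and O6 with a charge of -0.60 e.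

Now you can ask what the step costs. The level is ωB97M-V/def2-TZVP//B3LYP-D3(BJ)/def2-SVP in the gas phase and the energies are given in electronic energy, unless something else is named; a barrier is counted from the separated molecules. How does the cost divide between the partners? The 70.4 kcal/mol of electronic energy to distort partner A, the 9.2 kcal/mol of electronic energy to distort partner B and the electronic interaction energy of -25.9 kcal/mol between them add up to the barrier of 53.7 kcal/mol in electronic energy above the separated molecules at B3LYP-D3(BJ)/def2-SVP in the gas phase. Set the two distortions side by side: the electronic distortion energy of partner B at B3LYP-D3(BJ)/def2-SVP in the gas phase, 9.2 kcal/mol, is smaller than that of partner A, 70.4 kcal/mol. How high does the barrier stand in the end? Keeping the structures of the saddle point and of the minima on both sides as B3LYP-D3(BJ)/def2-SVP gave them, the barrier in electronic energy above the separated molecules in the gas phase is 53.7 kcal/mol at B3LYP-D3(BJ)/def2-SVP, 58.5 kcal/mol at M06-2X/def2-TZVP and 57.4 kcal/mol at ωB97M-V/def2-TZVP. The blind forecast of 58.0 kcal/mol for the barrier in electronic energy above the separated molecules at ωB97M-V/def2-TZVP//B3LYP-D3(BJ)/def2-SVP in the gas phase came out 0.6 kcal/mol too high, which counts as a hit.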